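Which bonds have to be made and broken in this step?

Read them off the drawing, `[BH3-:5][NH3+:8].C1CC1[CH:3]=[O:7]>>[BH2:5][NH2:8].C1CC1[CH2:3][OH:7]`: H8-O7 and H5-C3 form, while H8-N8 and B5-H5 break. As drawn, from left to right, this step is a transfer of two hydrogens from an amine borane to a carbonyl group.

On the left stands ammonia borane, `[BH3-:5][NH3+:8]`. B5 carries three hydrogens, H5 among them, and a formal negative charge; N8 carries three hydrogens, H8 among them, and a formal positive charge. Beside it stands cyclopropanecarbaldehyde, `[O:7]=[CH:3]C1CC1`, a three-membered carbon ring bearing a formyl group. C3 carries one hydrogen and the ring, and is double bonded to O7.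

On the right, H8 passes from N8 to O7, and H5 passes from B5 to C3. One product is aminoborane, `[BH2:5][NH2:8]`, in which B5 and N8 each carry two hydrogens and neither bears a formal charge. The other is cyclopropylmethanol, `[OH:7][CH2:3]C1CC1`, in which C3 carries two hydrogens and O7 is a hydroxyl oxygen. C3-O7 drops to a single bond.

The energies are electronic, in the gas phase; the geometries come from B3LYP-D3(BJ)/def2-SVP and stay the same at both levels; each reaction energy is taken between the separate, relaxed molecules of the two sides. From M06-2X/def2-TZVP to ωB97M-V/def2-TZVP this step's reaction energy goes from -23.1 kcal/mol to -21.0 kcal/mol; that is a shift of +2.1 kcal/mol. For this class (296 counted steps), the shift has a median of +2.3 kcal/mol, eight of ten from +2.0 kcal/mol to +2.7 kcal/mol; this step, one of those counted, lies inside that span. With a further step of this class in hand, add 2.3 kcal/mol to the value at M06-2X/def2-TZVP, and the result estimates that step's reaction energy at ωB97M-V/def2-TZVP, with a margin of 0.4 kcal/mol, that span's farthest reach from its median; it is the shift's spread that the margin measures: how near either level comes to the true value is another matter. On this step: -23.1 kcal/mol plus 2.3 kcal/mol gives -20.8 kcal/mol, against -21.0 kcal/mol at ωB97M-V/def2-TZVP, 0.2 kcal/mol away, inside the margin.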